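Start with what the drawing can vouch for: `C/[CH:9]=[CH:2]/[CH:3]=[CH2:6].FC(F)C[CH:1]=[O:5]>>C[C@H:9]1[CH:2]=[CH:3][CH2:6][O:5][C@@H:1]1CC(F)F`. C9 carries a methyl group, C6 is a bare methylene end, and C1 is the aldehyde carbon, double-bonded to O5. The aldehyde here is `[O:5]=[CH:1]CC(F)F`; in the other member it is `CN(C)C(=O)C[CH:1]=[O:5]`. C9-C1 forms and C6-O5 forms, closing a six-membered ring that holds one oxygen. C1-O5 drops to a single bond, and so do C9-C2 and C3-C6, while C2-C3 rises to a double bond. A methylene stands on C1, and on that methylene sits the varied group: difluoromethyl in one member, dimethylcarbamoyl in the other. This group stands on no atom that gains or loses a bond, but on a neighbour of one.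

Can a group this remote reach the barrier at all? The forecaster reasoned that the saturated methylene would leave both groups acting along the chain alone. It reasoned that two fluorines would pull hard on that chain, and that C1 would become a sharper target for attack by C9. The amide carbonyl should pull as well, but the forecaster thought the nitrogen lone pair would feed back into it and weaken that pull. The forecaster expected the difluoromethyl member to have the lower barrier, and it guessed a definite gap in its favour.

Energies are given in electronic energy at ωB97M-V/def2-TZVP//B3LYP-D3(BJ)/def2-SVP in the gas phase and a barrier is counted from the separated molecules, unless something else is named. Each member's transition state is the exo one; the endo paths are not compared here. On the ranking of the two members, the blind forecast that the difluoromethyl member would have the lower barrier does not hold: the barrier in electronic energy above the separated molecules at ωB97M-V/def2-TZVP//B3LYP-D3(BJ)/def2-SVP in the gas phase for the dimethylcarbamoyl member, 24.7 kcal/mol, is lower than that for the difluoromethyl member, 26.0 kcal/mol. For the width of the gap, the blind forecast of 1.5 kcal/mol for the gap by which the difluoromethyl member would lie below the other, both barriers taken in electronic energy above the separated molecules at ωB97M-V/def2-TZVP//B3LYP-D3(BJ)/def2-SVP in the gas phase, came out 2.8 kcal/mol too large. Read as one change of group, the barrier in electronic energy above the separated molecules at ωB97M-V/def2-TZVP//B3LYP-D3(BJ)/def2-SVP in the gas phase of the difluoromethyl member lies 1.3 kcal/mol above that of the dimethylcarbamoyl member.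

Does that change of group leave a mark on the bonds at the transition state? The bond to take up is C9-C1, whose carbon C1 carries the chain, then C6-O5 at the oxygen. Both lengths have to be known, and also how far each bond has come. The bond orders are of Wiberg's kind, in the IAO basis, at B3LYP-D3(BJ)/def2-SVP. The two members are about the same in the C9-C1 distance, the C6-O5 distance, the share of its change in bond order that C9-C1 has made and the share of its change in bond order that C6-O5 has made, all at the transition state.

Where on the path do these saddle points stand? The transition state is central in both members.

And where does each member end up? The reaction energy in electronic energy between the separate, relaxed molecules of the two sides at ωB97M-V/def2-TZVP//B3LYP-D3(BJ)/def2-SVP in the gas phase for the dimethylcarbamoyl member, -27.3 kcal/mol, is higher than that for the difluoromethyl member, -28.7 kcal/mol.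

One question remains: what do the barriers look like at the level that supplied the geometries? The barrier in electronic energy above the separated molecules at B3LYP-D3(BJ)/def2-SVP in the gas phase for the dimethylcarbamoyl member, 18.1 kcal/mol, and that for the difluoromethyl member, 18.6 kcal/mol, are about the same.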